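Take this step, and read each reacting atom off the drawing: `c1cc[c:7]([O:6]/[CH:4]=[N:2]/C2CCCC2)cc1>>c1cc[c:7]([N:2](C2CCCC2)[CH:4]=[O:6])cc1`. What sits on C7? It is a carbon of a phenyl ring, joined in the reactant to O6, and its two neighbours in that ring are ring carbons that each carry one hydrogen. What sits on O6? Just its two partners, C7 on one side and C4 on the other. And C4? You find one hydrogen on it, a single bond to O6 and a double bond to N2. N2 holds that double bond and one further substituent, a cyclopentyl group, attached through one of its ring carbons. That group is a saturated ring of five carbons, and the phenyl ring is a ring of six. So the reactant is an imidate, and you can trace its reacting atoms as one chain: C7, O6, C4, N2. Every atom in both structures is drawn neutral.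

The step drawn here, read from left to right, is a Chapman rearrangement.

What changes between the two sides? Follow the phenyl ring. On the left it hangs on O6, and on the right it hangs on N2. C7-N2 forms and C7-O6 breaks, which moves the ring from the oxygen end of the chain to the nitrogen end. How many bonds are involved? Count four: one forms, one breaks, and two change their order. O6-C4 rises to a double bond, and C4-N2 drops to a single bond. What do you have on the right, then? N2 now bears three substituents: the phenyl ring through C7, the cyclopentyl group, and C4. C4 has become a formyl carbon, with its hydrogen and a double bond to O6, so the product is a tertiary amide of formic acid. The phenyl ring keeps its six carbons, and C7 keeps its two ring neighbours. The hydrogen on C4 and the cyclopentyl group on N2 stay in place in both structures.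

How far a bond has come means the share that it has made of its change in Wiberg bond order between the path's two ends; energies are electronic, at B3LYP-D3(BJ)/def2-SVP, in the gas phase, counted from the minimum at the reactant end of the path. This step's barrier is 43.7 kcal/mol and its reaction energy -16.5 kcal/mol. At the saddle point C7-N2 measures 1.89 Å (bond order 0.49) and C7-O6 measures 1.78 Å (bond order 0.52).

On the mean the two forming and breaking bonds have come 49% of their way at the saddle point; the 111 steps of its class computed alike show a median of 46%, eight of ten between 45% and 47%: this step lies over the upper end of that span. These steps split at their median reaction energy, -18.7 kcal/mol: the more downhill half has its saddle points at a median of 46%, the other half at 46%: within a point of each other: in this class the two halves do not part; this step is of the less downhill half. Its class beside two others computed alike, in the order of their median reaction energies; each gives that median and the median of how far the bonds have come at the saddle points: a 1,3-dipolar cycloaddition of a nitrile imine to an alkyne, 151 steps: -107.7 kcal/mol, 15%; this step's class, 111 steps: -18.7 kcal/mol, 46%; a loss of dihydrogen from a cyclohexa-1,4-diene to an arene, 82 steps: -2.6 kcal/mol, 48%. In this step's class the bonds have come within one point of the class's median in eight of ten or more of the steps: so much to allow for on a next step of the class.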